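Student: Which end of nitrous oxide bonds to which carbon of this alkene?

Tutor: Let us start from the drawings and take the atoms one at a time. One partner is `[N-:6]=[N+:3]=[O:2]`, a chain of three atoms: N6 at one end with the formal negative charge, N3 in the middle with the formal positive charge, and O2 at the other end. The other partner is `CS(=O)(=O)[C:7](C)=[CH2:8]`. Its double bond joins C7 and C8. C7 carries a methyl group and the methylsulfonyl group and has no hydrogen, whereas C8 is a plain methylene end with two hydrogens.

Each end of the chain must find a carbon, and that can happen in two ways. On the path named substituted carbon at nitrogen, the reaction is `[N-:6]=[N+:3]=[O:2].CS(=O)(=O)[C:7](C)=[CH2:8]>>CS(=O)(=O)[C@:7]1(C)[N:6]=[N:3][O:2][CH2:8]1`. O2-C8 and N6-C7 form, and the product is `C[C@:7]1(S(C)(=O)=O)[CH2:8][O:2][N:3]=[N:6]1`, a ring of five atoms running C7, N6, N3, O2, C8. On the path named substituted carbon at oxygen, the reaction is `[N-:6]=[N+:3]=[O:2].CS(=O)(=O)[C:7](C)=[CH2:8]>>CS(=O)(=O)[C@:7]1(C)[O:2][N:3]=[N:6][CH2:8]1`. Here O2-C7 and N6-C8 form, and the product is `C[C@:7]1(S(C)(=O)=O)[CH2:8][N:6]=[N:3][O:2]1`, a ring of five atoms running C7, O2, N3, N6, C8. On both paths two bonds form, while C7-C8 and O2-N3 each drop to a single bond.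

A forecaster looked at these structures alone. The forecaster reasoned, probably mistakenly, that N6 would be the nucleophilic end of the dipole, which in nitrous oxide is usually taken to be the oxygen. It reasoned, probably also mistakenly, that O2 would be the electrophilic end, which is usually taken to be the terminal nitrogen. The forecaster expected the sulfonyl group to concentrate the empty orbital of the alkene on C8. From these premises, the forecaster argued that N6 should pair with C8 and O2 with C7. It reasoned that negative character pushed onto C7 would find support from the sulfonyl group. On the same premises, the forecaster thought that N6 on C7 would go against the polarization of the alkene. The forecaster expected that the substituted carbon at oxygen path would have the lower barrier.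

Before any energy, the convention: unless something else is named, barriers are counted from the separated molecules and given in electronic energy, in the gas phase, at ωB97M-V/def2-TZVP//B3LYP-D3(BJ)/def2-SVP. On the barriers, the blind forecast that the substituted carbon at oxygen path would have the lower barrier does not hold: the barrier in electronic energy above the separated molecules at ωB97M-V/def2-TZVP//B3LYP-D3(BJ)/def2-SVP in the gas phase on the substituted carbon at oxygen path, 28.9 kcal/mol, and that on the substituted carbon at nitrogen path, 29.5 kcal/mol, are about the same.

Now let us walk to each saddle point, where the reacting atoms form a ring of five atoms on either path. To say how far a bond has come we need a measure: by bond order is meant the Wiberg bond order in the IAO basis, at B3LYP-D3(BJ)/def2-SVP.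

Take the path with N6 on C7. The saddle point shows 2.03 Å for O2-C8 and 2.05 Å for N6-C7 at the transition state of the substituted carbon at nitrogen path. In bond order, O2-C8 stands at 39% of its change in bond order, and N6-C7 stands at 41% of its change in bond order. Placing it along the path, the transition state of the substituted carbon at nitrogen path is central.

Turn to the path with O2 on C7. Its saddle point has 2.13 Å for O2-C7 and 1.96 Å for N6-C8 at the transition state of the substituted carbon at oxygen path. Measured the same way, O2-C7 stands at 31% of its change in bond order, and N6-C8 stands at 46% of its change in bond order. Setting the two new bonds of this path side by side, at the transition state of the substituted carbon at oxygen path, O2-C7 is less advanced than N6-C8. As for its place along the path, the transition state of the substituted carbon at oxygen path is early.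

So how far apart do the two barriers stand? The barrier in electronic energy above the separated molecules at ωB97M-V/def2-TZVP//B3LYP-D3(BJ)/def2-SVP in the gas phase of the substituted carbon at nitrogen path and that of the substituted carbon at oxygen path lie 0.6 kcal/mol apart, which counts as about the same. The substituted carbon at oxygen path and the substituted carbon at nitrogen path lie too close to name a winner.

And the two rings themselves? The reaction energy in electronic energy between the separate, relaxed molecules of the two sides at ωB97M-V/def2-TZVP//B3LYP-D3(BJ)/def2-SVP in the gas phase on the substituted carbon at nitrogen path, -10.5 kcal/mol, is higher than that on the substituted carbon at oxygen path, -13.0 kcal/mol.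

One more pair of numbers remains for you to weigh: the barrier in electronic energy above the separated molecules at B3LYP-D3(BJ)/def2-SVP in the gas phase on the substituted carbon at oxygen path, 22.7 kcal/mol, and that on the substituted carbon at nitrogen path, 23.5 kcal/mol, are about the same.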